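Start from the drawing and the groups on the reacting atoms: `COc1cccc([C:1](=[O:6])[CH:8]=[C:5]=[O:9])c1.C[C:4]#[CH:3]>>COc1cccc(-[c:1]2[o:6][c:4](C)[cH:3][c:5](=[O:9])[cH:8]2)c1`. As drawn, from left to right, this step is a [4+2] cycloaddition of an alpha-oxoketene with an alkyne to a 4H-pyran-4-one. In `COc1cccc([C:1](=[O:6])[CH:8]=[C:5]=[O:9])c1`, C1 is a carbonyl carbon: it holds O6 as its oxygen, an aryl ring on one side and C8 on the other. That aryl ring has a methoxy group meta to C1. C8 bears one hydrogen and links C1 to C5, and C5 is double-bonded to both C8 and O9, which makes up the ketene unit. The partner, `[CH:3]#[C:4]C`, is propyne: C3 is the terminal alkyne carbon with its hydrogen, and C4 is the internal alkyne carbon with the methyl group. Two bonds form. O6-C4 joins the carbonyl oxygen to the methyl-bearing alkyne carbon, and C5-C3 joins the ketene carbon to the terminal alkyne carbon. The oxoketene brings a chain of four atoms, O6, C1, C8 and C5, and the alkyne brings two. In `COc1cccc(-[c:1]2[cH:8][c:5](=[O:9])[cH:3][c:4](C)[o:6]2)c1` these six atoms make a six-membered ring in the order O6, C4, C3, C5, C8, C1, with the methyl group on C4, the aryl ring on C1 and O9 as the carbonyl oxygen on C5. O6-C1 drops to a single bond, C8-C5 drops to a single bond, and C1-C8 rises to a double bond. C4-C3, a triple bond in the alkyne, is a double bond in the product. Every barrier is taken from the separated molecules; the level is B3LYP-D3(BJ)/def2-SVP throughout, and the kind of energy is electronic; no structure was relaxed in a solvent model: each such model acts on the gas-phase geometries as they are. For this step a barrier of 12.6 kcal/mol in the gas phase stands beside one of 14.8 kcal/mol in a conductor-like polarizable continuum model of acetonitrile; that makes a shift of +2.2 kcal/mol. Across the 277 steps counted in this class, the barrier shifts by a median of +2.6 kcal/mol, in eight of ten steps by +1.4 kcal/mol to +3.3 kcal/mol; this step is one of the counted; it lies within that span. For a further step that belongs to this class, add 2.6 kcal/mol to the value in the gas phase, and the result estimates that step's barrier in the conductor-like model of acetonitrile, plus or minus 1.2 kcal/mol, the span's greatest distance from the median; such a margin leaves the continuum model's own error aside. Carried out on this step, the rule gives 12.6 kcal/mol plus 2.6 kcal/mol, that is 15.2 kcal/mol, while the conductor-like model of acetonitrile gives 14.8 kcal/mol, and that leaves 0.4 kcal/mol, inside the margin; the barrier in the gas phase, left as it is, lies 2.2 kcal/mol from the value computed in the conductor-like model of acetonitrile. This step's gas-phase barrier is better taken from ωB97M-V/def2-TZVP, which on the same geometries gives 20.4 kcal/mol.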